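Two molecules meet here. In `COC(=O)c1ccc([C:1]#[CH:6])cc1` the triple bond joins C1, which carries the benzene ring with the methyl ester para to it, to C6, which carries a hydrogen atom. In `[N-:7]=[N+:9]=[O:5]` three atoms stand in a chain: N7 at one end with the formal negative charge, N9 in the centre with the formal positive charge, and O5 at the other end. No group sits on either end of that chain. Any ring closure has to use its two end atoms and the two carbons of the triple bond, and there are two ways of pairing them.

One pairing is drawn as `[N-:7]=[N+:9]=[O:5].COC(=O)c1ccc([C:1]#[CH:6])cc1>>COC(=O)c1ccc(-[c:1]2[n:7][n:9][o:5][cH:6]2)cc1`: here N7-C1 and O5-C6 form, and the carbon bearing the ring ends up on nitrogen. The other is drawn as `[N-:7]=[N+:9]=[O:5].COC(=O)c1ccc([C:1]#[CH:6])cc1>>COC(=O)c1ccc(-[c:1]2[o:5][n:9][n:7][cH:6]2)cc1`: here O5-C1 and N7-C6 form, and the same carbon ends up on oxygen. Both products hold a ring of five atoms in which N9 stands between N7 and O5 and C1 stays bonded to C6. The two products differ in the direction of the chain across the triple bond.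

From these structures the forecaster reasoned that the aryl ring and its ester group would make C6 the position that welcomes a nucleophile, since charge arriving on C1 could spread into the ring and on into the ester. It expected the nitrogen-carbon bond to run ahead of the oxygen-carbon bond, which would make the landing of N7 the decisive contact. Placing N7 on C6 should therefore bring electronic stabilization, and the reverse pairing should cost energy by leaving the charge on C6. The forecaster expected that the path with the substituted carbon at oxygen would have the lower barrier.

Unless something else is named, barriers are counted from the separated molecules and given in electronic energy, in the gas phase, at ωB97M-V/def2-TZVP//B3LYP-D3(BJ)/def2-SVP. On the two barriers, the blind forecast that the substituted carbon at oxygen path would have the lower barrier does not hold: the barrier in electronic energy above the separated molecules at ωB97M-V/def2-TZVP//B3LYP-D3(BJ)/def2-SVP in the gas phase on the substituted carbon at oxygen path, 29.1 kcal/mol, and that on the substituted carbon at nitrogen path, 29.8 kcal/mol, are about the same. As a gap, the barrier in electronic energy above the separated molecules at ωB97M-V/def2-TZVP//B3LYP-D3(BJ)/def2-SVP in the gas phase of the substituted carbon at nitrogen path and that of the substituted carbon at oxygen path lie 0.7 kcal/mol apart, which counts as about the same. The substituted carbon at oxygen path and the substituted carbon at nitrogen path lie too close to name a winner.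

The reacting atoms form a ring of five atoms at each transition state. The bond orders are of Wiberg's kind, in the IAO basis, at B3LYP-D3(BJ)/def2-SVP. Where N7 meets C1 and O5 meets C6, O5-C6 has made 25% of its change in bond order at the transition state of the substituted carbon at nitrogen path, and N7-C1 has made 29% of its change in bond order. At the transition state of the substituted carbon at nitrogen path, N7-C1 and O5-C6 are about equally far along. Where O5 meets C1 and N7 meets C6, O5-C1 has made 21% of its change in bond order at the transition state of the substituted carbon at oxygen path, and N7-C6 has made 32% of its change in bond order.

With the two paths set side by side, the mean share of their change in bond order that the two forming bonds have made at the transition state of the substituted carbon at oxygen path, 26%, and that at the transition state of the substituted carbon at nitrogen path, 27%, are about the same. The transition state is early in both paths. For the balance between the two forming bonds within each path, the synchronicity at the transition state of the substituted carbon at oxygen path, 0.79, is smaller than that at the transition state of the substituted carbon at nitrogen path, 0.93.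

The product side of each path comes next: the reaction energy in electronic energy between the separate, relaxed molecules of the two sides at ωB97M-V/def2-TZVP//B3LYP-D3(BJ)/def2-SVP in the gas phase on the substituted carbon at oxygen path, -46.0 kcal/mol, and that on the substituted carbon at nitrogen path, -45.0 kcal/mol, are about the same. A last comparison returns to the barriers: the barrier in electronic energy above the separated molecules at B3LYP-D3(BJ)/def2-SVP in the gas phase on the substituted carbon at nitrogen path, 24.7 kcal/mol, is higher than that on the substituted carbon at oxygen path, 23.3 kcal/mol.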